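In `COc1cccc([S@@:3](=O)[O:5][CH2:7][CH:9]=[CH2:8])c1>>COc1cccc([S@:3](=O)([CH2:8][CH:9]=[CH2:7])=[O:5])c1`, sulfur S3 of the reactant carries three groups: a phenyl ring with a methoxy group meta to S3, a doubly bonded oxygen that bears no label, and the singly bonded O5. O5 in turn carries the allyl chain, whose methylene carbon C7 is joined to C9, and C9 is doubly bonded to the terminal carbon C8. The step drawn here, read from left to right, is a [2,3] rearrangement of an allyl sulfinate to an allyl sulfone. The C7-O5 bond breaks and the new bond C8-S3 forms, joining the terminal alkene carbon to sulfur. At the saddle point the reacting atoms S3, O5, C7, C9 and C8 form a ring of five atoms. In the product, S3 bears C8 as a methylene carbon and O5 as a second doubly bonded oxygen: O5-S3 rises to a double bond, C8-C9 drops to a single bond, and C9-C7 rises to a double bond, with C7 as the new terminal alkene carbon. On geometries from B3LYP-D3(BJ)/def2-SVP throughout: electronic energies in the gas phase, with barriers from the reactant at its lowest located minimum. Between M06-2X/def2-TZVP and ωB97M-V/def2-TZVP this step's barrier moves by -1.1 kcal/mol: from 36.0 kcal/mol to 34.9 kcal/mol. Its class, 38 steps computed alike, has a median of -1.4 kcal/mol for that change, with eight of ten from -1.8 kcal/mol to -1.1 kcal/mol: this step lies at the upper edge of that span. What carries over to a next step computed alike is the barrier at M06-2X/def2-TZVP plus the class's median, with an allowance of 0.4 kcal/mol, as an estimate of the barrier at ωB97M-V/def2-TZVP: the sum lay that near in eight of ten or more of the steps counted. Left as it stands, this step's 36.0 kcal/mol at M06-2X/def2-TZVP lies 1.1 kcal/mol from its barrier at ωB97M-V/def2-TZVP; with the median added the sum reads 34.6 kcal/mol and misses by 0.3 kcal/mol: within the allowance. None of the 38 steps counted is this step.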